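`N#CC[C:2](CC#N)=[O+:8][O-:7]`

How high is the barrier in this step, and where along the path does its transition state lie?

Let us start with what sits on the reacting atoms. Two cyanomethyl groups stand on C2, and each carries its cyano group behind a methylene spacer. C2 also has a double bond to O8, which bears the formal positive charge, and O8 is joined to O7, which bears the formal negative charge. The step as drawn is `N#CC[C:2](CC#N)=[O+:8][O-:7]>>N#CC[C:2]1(CC#N)[O:8][O:7]1`. As drawn, from left to right, this step is a closure of a carbonyl oxide to a dioxirane.

Read the two sides against each other. C2-O7 forms, and C2-O8 drops to a single bond. No bond breaks. The product holds a three-membered ring of one carbon and two oxygens.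

The forecaster pictured O7 swinging in toward C2. It reasoned that the closure would mainly require bending the carbon-oxygen-oxygen angle. It expected a further price for reorganizing the pi system to form a new sigma bond. The forecaster reasoned that the cyano groups would withdraw electron density through the methylene spacers. That should reduce the stabilization of the open form. The closure should then be somewhat easier than for a simple dialkyl carbonyl oxide. The forecaster expected the forming bond at the transition state to be still longer than a normal single bond.

So how far apart are C2 and O7 at the saddle point? The optimised structure has C2-O7 at 2.02 Å at the transition state, set against C2-O7 at 1.38 Å at the product end of the path. The blind forecast of 1.92 Å for C2-O7 at the transition state was 0.10 Å too short, which counts as a hit.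

Next, how much bonding is there at that distance? Charges are IAO charges and bond orders are Wiberg bond orders in the IAO basis, at B3LYP-D3(BJ)/def2-SVP. The calculation shows a C2-O7 bond order of 0.38 at the transition state, beside a C2-O8 bond order of 1.38. C2-O7 has made 7% of its change in bond order, and the transition state is early. The path runs in one stage.

Now for the height of the climb. Energies are given in free energy (low modes after Grimme, 1 atm) at ωB97M-V/def2-TZVP//B3LYP-D3(BJ)/def2-SVP in the gas phase, unless something else is named, and a barrier is counted from the minimum at the reactant end of the path. The closure costs a barrier of 20.8 kcal/mol in free energy (low modes after Grimme, 1 atm) above the minimum at the reactant end of the path at ωB97M-V/def2-TZVP//B3LYP-D3(BJ)/def2-SVP in the gas phase. The blind forecast of 17.0 kcal/mol for the barrier in free energy (low modes after Grimme, 1 atm) above the minimum at the reactant end of the path at ωB97M-V/def2-TZVP//B3LYP-D3(BJ)/def2-SVP in the gas phase was 3.8 kcal/mol too low.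

And where does the step end? The calculation gives a reaction energy of -27.2 kcal/mol in free energy (low modes after Grimme, 1 atm) between the minima at the two ends of the path at ωB97M-V/def2-TZVP//B3LYP-D3(BJ)/def2-SVP in the gas phase.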